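Given the step `CC(=O)/[CH:3]=[N+:1](\C)[CH2-:7].C[C:6](CO)=[CH2:2]>>CC(=O)[C@H:3]1[N:1](C)[CH2:7][C@:6](C)(CO)[CH2:2]1`, how high is its barrier, how long are the two forming bonds at the transition state, and what is the look of that transition state?

At first sight the forecaster reasoned that the alkene lacked an activating group and that this would make the barrier higher than for an alkene with such a group. The step drawn here, read from left to right, is a 1,3-dipolar cycloaddition of an azomethine ylide to an alkene. Partner A is `[CH2-:7]/[N+:1](C)=[CH:3]/C(C)=O`, which bears N1, C3 and C7, and partner B is `[CH2:2]=[C:6](C)CO`, which bears C2 and C6.

The drawing can be read directly. Partner A is a chain of three atoms, C3, N1 and C7, with N1 in the middle. N1 carries a methyl group and the formal positive charge, C7 is a methylene carbon with the formal negative charge, and C3 bears the acetyl group. Partner B has a double bond between C2 and C6. C2 is a bare methylene end, and C6 carries a methyl group and a hydroxymethyl group. The drawing joins C3 to C2 and C7 to C6, so C3-C2 forms and C7-C6 forms, while C2-C6 and C3-N1 each drop to a single bond. The product `CC(=O)[C@@H:3]1[CH2:2][C@@:6](C)(CO)[CH2:7][N:1]1C` has a five-membered ring, and its nitrogen no longer carries a formal charge. In the product C6 is a quaternary carbon.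

The forecaster argued that C6 carried two substituents and that this should add to the barrier. The forecaster also reasoned that the high-lying filled orbital of the ylide should keep the barrier below that of two unactivated partners. A value for the climb from the complex would come from weighing these effects. For the lengths, the forecaster reasoned that C3-C2 joined the acetyl-bearing carbon to the open methylene end and that it should be the more developed bond. The forecaster expected C7-C6 to be noticeably longer, since this bond had to form at the carbon that would become quaternary. The forecaster concluded that the transition state should be central, roughly midway in bond formation.

Now to the calculation. The path runs in one stage, and the saddle point on that path has a single imaginary frequency of 345i cm-1. Start with the bond from C3 to the methylene end of partner B. The optimised structure has a C3-C2 distance of 2.44 Å at the transition state. The forecast of 2.25 Å for C3-C2 was 0.19 Å too short. At the other end of the two partners, the same structure has a C7-C6 distance of 2.26 Å. The forecast of 2.50 Å for C7-C6 was 0.24 Å too long. For scale, the completed ring has a C3-C2 distance of 1.54 Å at the product end of the path and a C7-C6 distance of 1.57 Å. Of the stretching of the two forming bonds in the imaginary mode, C3-C2 makes up 33%, and of the stretching of the two forming bonds in the imaginary mode, C7-C6 makes up 67%.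

The energy comes next. The level is M06-2X/def2-TZVP//B3LYP-D3(BJ)/def2-SVP in the gas phase, the energies are given in electronic energy and a barrier is counted from the complex of the two partners, unless something else is named. The whole step carries a reaction energy that comes to -45.7 kcal/mol in electronic energy between the minima at the two ends of the path at M06-2X/def2-TZVP//B3LYP-D3(BJ)/def2-SVP in the gas phase. The cost of the climb can be split by partner. The electronic distortion energy of partner A at B3LYP-D3(BJ)/def2-SVP in the gas phase, 10.0 kcal/mol, is larger than that of partner B, 8.9 kcal/mol. Against that stands an electronic interaction energy of -16.6 kcal/mol between the two distorted partners at the transition state at B3LYP-D3(BJ)/def2-SVP in the gas phase. The 10.0 kcal/mol of electronic energy to distort partner A, the 8.9 kcal/mol of electronic energy to distort partner B and the electronic interaction energy of -16.6 kcal/mol between them add up to the barrier of 2.3 kcal/mol in electronic energy above the separated molecules at B3LYP-D3(BJ)/def2-SVP in the gas phase. Two continuum media were tried as well. At B3LYP-D3(BJ)/def2-SVP, in electronic energy, the SMD (solvation model based on density) continuum model of toluene in place of the gas phase raises the barrier, counted from the separated molecules, by 1.3 kcal/mol. At B3LYP-D3(BJ)/def2-SVP, in electronic energy, the SMD (solvation model based on density) continuum model of acetonitrile in place of the gas phase raises the barrier, counted from the separated molecules, by 2.1 kcal/mol. For the height asked about, the step has a barrier that comes to 10.5 kcal/mol in electronic energy above the complex of the two partners at M06-2X/def2-TZVP//B3LYP-D3(BJ)/def2-SVP in the gas phase. The blind forecast of 16.0 kcal/mol for the barrier in electronic energy above the complex of the two partners at M06-2X/def2-TZVP//B3LYP-D3(BJ)/def2-SVP in the gas phase was 5.5 kcal/mol too high.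

What remains is the look of the transition state. By bond order is meant the Wiberg bond order in the IAO basis, by charge the IAO charge, at B3LYP-D3(BJ)/def2-SVP. Between the frontier orbitals of the two partners, the gap from the HOMO of partner B to the LUMO of partner A at B3LYP-D3(BJ)/def2-SVP, 5.6 eV, is larger than the gap from the HOMO of partner A to the LUMO of partner B at B3LYP-D3(BJ)/def2-SVP, 5.3 eV. Across the partners, partner A has given up 0.10 e of charge at the transition state, and partner B has taken up 0.10 e of charge at the transition state. The new bonds stand at C3-C2 with a bond order of 0.27 at the transition state and C7-C6 with a bond order of 0.32. Inside the partners the structure has C2-C6 with a bond order of 1.55 and C7-N1 with a bond order of 1.35. Counted over the whole path, C3-C2 has made 27% of its change in bond order, and C7-C6 has made 33% of its change in bond order. On average the two forming bonds stand at 30% of their change in bond order, with a synchronicity of 0.88 at the transition state. The blind forecast that the transition state would be central does not hold: the transition state is early.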